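As drawn, the reaction `CC[C:3]1=[C:5](Cl)[CH2:8][N:2]=[N:1][CH2:7]1>>CC[C:3]([C:5](Cl)=[CH2:8])=[CH2:7].[N:2]#[N:1]` places an ethyl group on C3 and a chlorine atom on C5, the two carbons of the ring's carbon-carbon double bond. As drawn, from left to right, this step is a retro-Diels-Alder loss of dinitrogen from a 3,6-dihydropyridazine to a diene.

The reactant `CC[C:3]1=[C:5](Cl)[CH2:8][N:2]=[N:1][CH2:7]1` is a six-membered ring that runs from C3 through C5, C8, N2, N1 and C7 and back to C3. C8 and C7 are methylene carbons, each bearing two hydrogens. C8 links N2 to C5, and C7 links N1 to C3. The chlorine atom therefore stands on the ring carbon next to C8, and the ethyl group on the ring carbon next to C7. N1 and N2 are joined to each other by a double bond, and neither nitrogen carries a substituent. The molecule has no formal charge.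

C8-N2 breaks in this step, and so does C7-N1. These are the two carbon-nitrogen single bonds of the ring, so the ring opens at both of them and the two nitrogens leave as `[N:2]#[N:1]`. N1-N2, a double bond in the ring, is a triple bond in that molecule. In the open carbon chain of `[CH2:8]=[C:5](Cl)[C:3](=[CH2:7])CC`, C8-C5 rises to a double bond, C3-C7 rises to a double bond, and C5-C3 drops to a single bond. C8 and C7 are now methylene ends, while C5 still bears the chlorine atom and C3 the ethyl group.

Both barriers are electronic energies in the gas phase, counted from the reactant at its lowest located minimum, on geometries from B3LYP-D3(BJ)/def2-SVP. This step's barrier is 13.3 kcal/mol at M06-2X/def2-TZVP and 14.3 kcal/mol at ωB97M-V/def2-TZVP: it moves by +1.0 kcal/mol. The 326 steps of its class computed alike show +1.1 kcal/mol in the median for that change, eight of ten between +0.9 kcal/mol and +1.5 kcal/mol: this step lies inside that span. Add the class's median to a barrier at M06-2X/def2-TZVP: in eight of ten or more of these steps the sum lay within 0.4 kcal/mol of the barrier at ωB97M-V/def2-TZVP; on a next step of the class allow for as much. This step's own sum, 14.4 kcal/mol, misses its barrier at ωB97M-V/def2-TZVP by 0.1 kcal/mol: within the allowance.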